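`Clc1ccc([N:9]=[N+:7]=[N-:8])cc1.O=[N+]([O-])[CH:4]=[CH2:3]>>O=[N+]([O-])[C@@H:4]1[N:9](c2ccc(Cl)cc2)[N:7]=[N:8][CH2:3]1`

`Clc1ccc([N:9]=[N+:7]=[N-:8])cc1.C[CH:4]=[CH2:3]>>C[C@H:4]1[N:9](c2ccc(Cl)cc2)[N:7]=[N:8][CH2:3]1`

Taken from left to right as drawn, each of the two reactions is a 1,3-dipolar cycloaddition of an azide to an alkene.

The single change between the two structures is the group on C4: a nitro group in the nitro member, a methyl group in the methyl member. On the left-hand side of each reaction stand two molecules. One is the same in both members, an aryl azide: a benzene ring with chlorine para to the azide chain, in which N9 is bonded to the ring carbon, N7 is the central nitrogen with a formal positive charge, and N8 is the terminal nitrogen with a formal negative charge. The other is an alkene with the double bond C4-C3, in which C3 is the methylene end: nitroethene in the nitro member, propene in the methyl member. On the right-hand side of each reaction stands one molecule, a five-membered ring of three nitrogens and two carbons, with the atoms in the order N9, N7, N8, C3, C4 and the aryl group on N9. The right-hand side has two bonds that the left-hand side has not: N9-C4 forms and N8-C3 forms. No connection between two atoms is gone; N9-N7 drops to a single bond, C4-C3 drops to a single bond, and the formal charges on N7 and N8 are gone. The changed group stands directly on C4 on both sides, an atom whose bonds change: on the left-hand side on an alkene carbon, on the right-hand side on a ring carbon bonded to N9 and C3.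

Reactants and products keep their gas-phase structures, and the solvent model is applied to these in a single-point calculation; the four reaction energies are electronic energies, computed at B3LYP-D3(BJ)/def2-SVP; reaction energies are ranked with their signs, the more negative being the lower, and not ranked at 1.0 kcal/mol or less apart; either member's reaction energy is a difference between the separate, relaxed molecules of the two sides: right-hand side less left-hand side. For the reaction energy in the gas phase the calculation returns -28.9 kcal/mol for the nitro member and -28.6 kcal/mol for the methyl member: a difference of 0.3 kcal/mol, too close to call. The nitro member has a reaction energy of -29.5 kcal/mol in a conductor-like polarizable continuum model of acetonitrile, the methyl member one of -31.0 kcal/mol, so that the methyl member lies 1.5 kcal/mol lower. The difference, the methyl member's reaction energy less the nitro member's, is what a formal exchange would cost or give: the methyl member's reaction forwards together with the nitro member's backwards. The step from the gas phase to the conductor-like model of acetonitrile changes the reaction energy of the nitro member by -0.6 kcal/mol and that of the methyl member by -2.4 kcal/mol: the difference goes from +0.3 kcal/mol to -1.5 kcal/mol, a change of 1.8 kcal/mol. From 758 reactions of this class 837 pairs were formed and counted: a pair's difference changes by a median of 0.5 kcal/mol, against 1.0 kcal/mol for a reaction energy alone, both as sizes; in eight pairs out of ten the change is 1.3 kcal/mol or less; a lower member can be named in the gas phase in 574 pairs: in the conductor-like model of acetonitrile the same member is lower in 505, the other in 8, and the call is too close in 61; the pairs counted for the class include this pair. If a further pair from the class is to be judged, no correction is applied: the difference in the gas phase is taken over in the conductor-like model of acetonitrile, and eight times out of ten that misses by 1.3 kcal/mol or less; of the 574 ranked pairs the ranking survives in 505; single reaction energies are shifted at least twice as much, 1.0 kcal/mol against 0.5 kcal/mol in the median; what is measured is the change of medium, not the error of the continuum model. Carried over unchanged, this pair's difference would be off by 1.8 kcal/mol, outside the 1.3 kcal/mol allowed; the call is too close in the gas phase; in the conductor-like model of acetonitrile the lower reaction energy belongs to the methyl member.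

How often such an estimate holds was counted on some computed cases of the class; for further cases it may hold less often.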